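`C[C@@H:4]1[CH:2]=[C:6](C(F)(F)F)[CH2:9][N:8]=[N:5]1`

Start with what you can read off the drawing: a methyl group on C4, a trifluoromethyl group on C6 and a methylene group at C9, all in this reaction: `C[C@@H:4]1[CH:2]=[C:6](C(F)(F)F)[CH2:9][N:8]=[N:5]1>>C/[CH:4]=[CH:2]/[C:6](C(F)(F)F)=[CH2:9].[N:8]#[N:5]`. The step drawn here, read from left to right, is a retro-Diels-Alder loss of dinitrogen from a 3,6-dihydropyridazine to a diene.

What does the reactant look like? It is a six-membered ring of four carbons and two nitrogens, with C4, C2, C6, C9, N8 and N5 in that sequence around it. N5 and N8 are neighbours joined by a double bond; N5 is bonded to C4, and N8 to C9. What does C4 carry? A methyl group and one hydrogen, and C4 is a stereocentre. C2 bears one hydrogen and is joined by a double bond to C6. C6 carries the trifluoromethyl group and no hydrogen. C9 is the methylene group between C6 and N8. The methyl group and the trifluoromethyl group stand outside the ring, and neither of them changes its bond to the ring.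

Which bonds must break? Two bonds break, C4-N5 and C9-N8, and each of them joins a ring carbon to a ring nitrogen. Does any bond form between atoms that were unconnected? None does. What happens to the remaining ring bonds? C4-C2 rises to a double bond, C6-C9 rises to a double bond, C2-C6 drops to a single bond, and N8-N5 rises to a triple bond.

The ring is gone. N5 and N8 leave as dinitrogen, and C4, C2, C6 and C9 form an open diene chain. In that chain C4 bears its methyl group and one hydrogen on a double bond drawn trans, and C9 is a methylene end.

Both barriers count from the reactant at its lowest located minimum, at B3LYP-D3(BJ)/def2-SVP, with geometries and harmonic frequencies of that level, as an ideal gas at 298.15 K and 1 atm; in this class one molecule passes through the saddle point. The Gibbs free energy of activation is the electronic barrier plus the changes in zero-point energy and thermal enthalpy, plus the entropy term, which is minus the temperature times the change in entropy. 8.7 kcal/mol in electronic energy, 6.4 kcal/mol in free energy: a correction of -2.3 kcal/mol. The entropy term alone comes to -0.7 kcal/mol: a single molecule keeps its translation and nearly all its rotation on the way to the saddle point. Four in five of 337 counted reactions of the class show a correction from -2.3 kcal/mol to -1.3 kcal/mol, median -1.9 kcal/mol; here it lies at the lower end of that range. What to try on a further reaction of the class: take off 1.9 kcal/mol, allow a margin of 0.6 kcal/mol; at least four cases in five stayed inside that. Here: 8.7 kcal/mol less 1.9 kcal/mol leaves 6.8 kcal/mol, against 6.4 kcal/mol computed: 0.4 kcal/mol apart, inside the margin.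

How often such an estimate holds was counted on some computed cases of the class; for further cases it may hold less often.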